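I start with what the forecaster could see. It saw the structures and the bonds that change, and it knew the level, the medium and what was asked. It saw no number of the calculation. I look at the same drawing now.

The reaction as drawn: `CCC(=O)[N-:6][N+:4](C)=[CH2:1].c1csc([C:3]#[CH:2])c1>>CCC(=O)[N:6]1[N:4](C)[CH2:1][C:3](c2cccs2)=[CH:2]1`.

The step drawn here, read from left to right, is a 1,3-dipolar cycloaddition of an azomethine imine to an alkyne.

Partner A is `[CH2:1]=[N+:4](C)[N-:6]C(=O)CC`, which bears C1, N4 and N6, and partner B is `[CH:2]#[C:3]c1cccs1`, which bears C2 and C3.

I read the atoms one at a time. C1 is a methylene end, double-bonded to N4. N4 bears a methyl group and the formal positive charge. N6 bears the formal negative charge and an acyl group. C3 and C2 are joined by a triple bond. C3 bears the thiophene ring, and C2 bears the hydrogen. Two bonds form, C1-C3 and N6-C2. C1-N4 drops to a single bond, and C3-C2 drops to a double bond. The product holds a five-membered ring.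

Now the forecaster's line of thought. The forecaster mistook C1 for the more nucleophilic end of partner A; in an azomethine imine that end is the terminal nitrogen, here N6. It expected C3 to take up electron density best through conjugation with the thiophene ring, probably wrongly, as that conjugation tends to make the far carbon, C2, the more electrophilic one. The forecaster reasoned that the acyl group would pull on the lone pair of N6 and weaken it as a nucleophile. C1-C3 should therefore be the shorter forming bond at the transition state, and N6-C2 should be clearly the longer one. The forecaster judged that the acyl group would stabilise partner A and raise the cost somewhat. It expected partner B to be a reasonable reaction partner. The forecaster pictured partial bond formation and an alkyne still close to linear. It concluded that the transition state would be early.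

I go to the calculation now, energy first. The level is ωB97M-V/def2-TZVP//B3LYP-D3(BJ)/def2-SVP in the gas phase and the energies are given in electronic energy, unless something else is named; a barrier is counted from the separated molecules.

For the whole step the calculation has a reaction energy of -64.2 kcal/mol in electronic energy between the separate, relaxed molecules of the two sides at ωB97M-V/def2-TZVP//B3LYP-D3(BJ)/def2-SVP in the gas phase.

Now the climb. In the calculation, the barrier in electronic energy above the separated molecules in the gas phase, always with the saddle point and the minima on both sides as optimised at B3LYP-D3(BJ)/def2-SVP, comes to 7.9 kcal/mol at B3LYP-D3(BJ)/def2-SVP, 7.6 kcal/mol at B3LYP-D3(BJ)/6-31G(d), 7.0 kcal/mol at PBE0-D3(BJ)/def2-SVP, 13.1 kcal/mol at ωB97X-D/6-311+G(d,p) and 13.0 kcal/mol at ωB97M-V/def2-TZVP. On the height of that climb, the blind forecast of 16.0 kcal/mol for the barrier in electronic energy above the separated molecules at ωB97M-V/def2-TZVP//B3LYP-D3(BJ)/def2-SVP in the gas phase came out 3.0 kcal/mol too high.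

The frontier orbitals come next. Partner A has the HOMO of partner A at -6.0 eV at B3LYP-D3(BJ)/def2-SVP and the LUMO of partner A at -1.7 eV at B3LYP-D3(BJ)/def2-SVP. Partner B has the HOMO of partner B at -6.3 eV at B3LYP-D3(BJ)/def2-SVP and the LUMO of partner B at -1.3 eV at B3LYP-D3(BJ)/def2-SVP. The gap from the HOMO of partner A to the LUMO of partner B at B3LYP-D3(BJ)/def2-SVP, 4.8 eV, and the gap from the HOMO of partner B to the LUMO of partner A at B3LYP-D3(BJ)/def2-SVP, 4.6 eV, are about the same.

I move to the saddle point itself. It has a single imaginary frequency of 294i cm-1. The path runs in one stage. In that mode, C1-C3 makes up 67% of the stretching of the two forming bonds in the imaginary mode and N6-C2 makes up 33% of the stretching of the two forming bonds in the imaginary mode.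

I take the carbon-carbon bond. The optimised structure has a C1-C3 distance of 2.39 Å at the transition state, and next to it I set a C1-C3 distance of 1.52 Å at the product end of the path. The blind forecast of 2.20 Å for C1-C3 at the transition state came out 0.19 Å too short.

Now the bond to nitrogen. Here the saddle point shows an N6-C2 distance of 2.20 Å, and beside it stands an N6-C2 distance of 1.40 Å at the product end of the path. The blind forecast of 2.60 Å for N6-C2 at the transition state came out 0.40 Å too long.

Next question: how far has everything moved? I fix the terms. By bond order is meant the Wiberg bond order in the IAO basis, by charge the IAO charge, at B3LYP-D3(BJ)/def2-SVP.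

Charge comes to me at once. Partner A has given up 0.08 e of charge at the transition state, and partner B has taken up 0.08 e of charge at the transition state.

Then the bonds. The computed structure has C1-C3 with a bond order of 0.25 at the transition state and N6-C2 with a bond order of 0.28. Beside them I set C1-N4 with a bond order of 1.48 and C3-C2 with a bond order of 2.44.

As progress along the change, C1-C3 stands at 24% of its change in bond order and N6-C2 stands at 25% of its change in bond order. The two forming bonds have made 25% of their change in bond order on average. N6-C2 and C1-C3 are about equally far along at the transition state. The step has a synchronicity of 0.99 at the transition state.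

The blind forecast that the transition state would be early holds: this is an early transition state.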